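Notes to self, drawing first. The nitrone `CC/[CH:8]=[N+:1](/C)[O-:4]` has an ethyl group and a hydrogen on C8, a methyl group on N1, and O4 attached to N1. The formal charges sit on N1 (plus) and O4 (minus). The alkyne `C[C:5]#[C:7]C(F)(F)F` has two different ends: C5 bears a methyl group and C7 bears the trifluoromethyl group. Either end can meet either nitrone terminus, and that gives the fork.

Path 2 is `CC/[CH:8]=[N+:1](/C)[O-:4].C[C:5]#[C:7]C(F)(F)F>>CC[C@@H:8]1[N:1](C)[O:4][C:5](C)=[C:7]1C(F)(F)F`. Here C8-C7 forms and O4-C5 forms, so the trifluoromethyl group ends up on the ring carbon next to C8 and the methyl group on the ring carbon bound to O4.

Path 1 is `CC/[CH:8]=[N+:1](/C)[O-:4].C[C:5]#[C:7]C(F)(F)F>>CC[C@@H:8]1[N:1](C)[O:4][C:7](C(F)(F)F)=[C:5]1C`. Here C8-C5 forms and O4-C7 forms. The trifluoromethyl group now sits on the ring carbon bound to O4, and the methyl group on the ring carbon next to C8. Both products are five-membered rings holding N1, O4, C5, C7 and C8, and in both C8-N1 drops to a single bond. In each product C5 and C7 are joined by a double bond. Each path makes two new bonds.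

The forecaster reasoned that O4 would be the nucleophilic terminus and that C8 would be the electrophilic one. The forecaster reasoned that the trifluoromethyl group would pull density away and that C5 would become the electrophilic carbon of the alkyne. That would pair O4 with C5 and C8 with C7, the bonds of path 2. Path 1 would run against that polarization. The forecaster expected that path 2 would have the lower barrier. The forecaster argued that the polarization should be strong and that the alkyne should be poorly activated overall. The forecaster guessed the size of the gap from these two points.

For the energies, unless the sentence names something else, read every energy as electronic energy at ωB97M-V/def2-TZVP on geometries from B3LYP-D3(BJ)/def2-SVP in the gas phase and every barrier as measured from the separated molecules. Concerning the two barriers, the blind forecast that path 2 would have the lower barrier holds: the barrier in electronic energy above the separated molecules at ωB97M-V/def2-TZVP//B3LYP-D3(BJ)/def2-SVP in the gas phase on path 2, 8.1 kcal/mol, is lower than that on path 1, 12.8 kcal/mol. The blind forecast of 2.5 kcal/mol for the gap by which path 2 would lie below the other, both barriers taken in electronic energy above the separated molecules at ωB97M-V/def2-TZVP//B3LYP-D3(BJ)/def2-SVP in the gas phase, came out 2.2 kcal/mol too small.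

A note on conventions before the transition states: charges are IAO charges and bond orders are Wiberg bond orders in the IAO basis, at B3LYP-D3(BJ)/def2-SVP. Both transition states have the reacting atoms in a ring of five. How far have the new bonds come on each path? On path 2, C8-C7 has covered 30% of the way to its product bond order at the transition state of path 2, and O4-C5 has covered 28% of the way to its product bond order. For path 1, C8-C5 has covered 32% of the way to its product bond order at the transition state of path 1, and O4-C7 has covered 29% of the way to its product bond order. Placing the saddle points along the reaction coordinate, the transition state is early in both paths.

Putting the two barriers side by side, path 2 is favoured over path 1, of the paths computed, and the barrier in electronic energy above the separated molecules at ωB97M-V/def2-TZVP//B3LYP-D3(BJ)/def2-SVP in the gas phase of path 2 lies 4.7 kcal/mol below that of path 1.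

What differs between the transition states? Start with the nitrone end. For the nitrone carbon, the charge on C8 at the transition state of path 1, -0.03 e, and that at the transition state of path 2, -0.02 e, are about the same. For the nitrone oxygen, the charge on O4 at the transition state of path 2, -0.45 e, is more negative than that at the transition state of path 1, -0.42 e. Then the alkyne carbons. The saddle point of path 2 has -0.20 e on C7 at the transition state of path 2 and 0.08 e on C5. The saddle point of path 1 has -0.05 e on C5 at the transition state of path 1 and -0.08 e on C7.

Now the products, which differ in where the two groups sit on the ring. Comparing the two reactions from end to end, the reaction energy in electronic energy between the separate, relaxed molecules of the two sides at ωB97M-V/def2-TZVP//B3LYP-D3(BJ)/def2-SVP in the gas phase on path 2, -56.9 kcal/mol, is lower than that on path 1, -49.3 kcal/mol. For a second reading of the two barriers, the barrier in electronic energy above the separated molecules at B3LYP-D3(BJ)/def2-SVP in the gas phase on path 1, 8.3 kcal/mol, is higher than that on path 2, 3.2 kcal/mol.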